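I begin with what the forecaster had in front of it. It could see the structures, the bonds that change, the level and the medium. It could see no number from the calculation. So I start from the same drawing: `COC[C:1]1=[CH:2][CH2:4][N:7]=[N:8][C@H:3]1c1ccccc1>>COC/[C:1]([CH:2]=[CH2:4])=[CH:3]\c1ccccc1.[N:7]#[N:8]`.

As drawn, from left to right, this step is a retro-Diels-Alder loss of dinitrogen from a 3,6-dihydropyridazine to a diene.

I read the ring atom by atom. It has six members: C1, C2, C4, N7, N8 and C3. C1 and C2 share the ring double bond, and N7 and N8 share the azo double bond. C1 carries the ether side chain. C3 carries the phenyl ring and one hydrogen. C4 is a methylene end, with only hydrogens on it. Two bonds break, C4-N7 and C3-N8. N7 and N8 leave as dinitrogen. C1-C3 rises to a double bond, C4-C2 rises to a double bond, and C2-C1 drops to a single bond. The open chain that remains keeps the phenyl ring on C3 and the side chain on C1. That much I can commit to from the drawing alone.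

Now the forecaster's reasoning. The forecaster reasoned that the step should be strongly exothermic because dinitrogen would gain its triple bond and the carbons would gain a conjugated diene. It expected the phenyl ring to extend that diene. The forecaster concluded that the transition state should resemble the reactant and be early. Both breaking bonds should then be stretched only modestly. It expected cleavage of C3-N8 to put radical or cationic character on C3, where the phenyl ring should stabilise it. It expected no such help at C4. C3-N8 should therefore be stretched further than C4-N7 at the transition state. Both bonds should stay short of full separation. The forecaster also expected the phenyl ring and the ease of dinitrogen loss to bring the barrier down relative to an unsubstituted ring.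

That is the forecast. I turn to the calculation, and I take the height of the climb first. I fix the counting before any energy: barriers are counted from the minimum at the reactant end of the path; unless something else is named they are given in electronic energy, in the gas phase, at PBE0-D3(BJ)/def2-SVP//B3LYP-D3(BJ)/def2-SVP.

The calculation gives a barrier in electronic energy above the minimum at the reactant end of the path at PBE0-D3(BJ)/def2-SVP//B3LYP-D3(BJ)/def2-SVP in the gas phase that comes to 10.5 kcal/mol. The blind forecast of 23.0 kcal/mol for the barrier in electronic energy above the minimum at the reactant end of the path at PBE0-D3(BJ)/def2-SVP//B3LYP-D3(BJ)/def2-SVP in the gas phase came out 12.5 kcal/mol too high.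

For the whole step I note a reaction energy in electronic energy between the minima at the two ends of the path at PBE0-D3(BJ)/def2-SVP//B3LYP-D3(BJ)/def2-SVP in the gas phase that comes to -27.0 kcal/mol.

Next I look at the saddle point itself. The optimised structure carries a single imaginary frequency of 478i cm-1. The path runs in one stage.

What moves along that mode? C4-N7 makes up 48% of the stretching of the two breaking bonds in the imaginary mode, and C3-N8 makes up 52% of the stretching of the two breaking bonds in the imaginary mode.

Now the geometry, one breaking bond at a time. I take the bond at the methylene end. The geometry opens with C4-N7 at 1.51 Å at the reactant end of the path. Then comes C4-N7 at 1.72 Å at the transition state. The forecast of 1.95 Å for C4-N7 came out 0.23 Å too long.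

I move to the bond at the carbon that holds the phenyl ring. The path starts from C3-N8 at 1.52 Å at the reactant end of the path. Next comes C3-N8 at 1.89 Å at the transition state. The forecast of 2.15 Å for C3-N8 came out 0.26 Å too long.

Lengths alone leave one question open: how far has the bonding moved? I define my terms before I answer it: the bond orders are of Wiberg's kind, in the IAO basis and the charges are IAO charges, at B3LYP-D3(BJ)/def2-SVP.

The two breaking bonds show C4-N7 with a bond order of 0.68 at the transition state and C3-N8 with a bond order of 0.55. The carbon chain shows C4-C2 with a bond order of 1.22, C1-C3 with a bond order of 1.22 and C2-C1 with a bond order of 1.58. The departing nitrogen pair has N8-N7 with a bond order of 2.31.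

I convert the breaking bonds into progress. C4-N7 has made 28% of its change in bond order, and C3-N8 has made 41% of its change in bond order. The two breaking bonds have made 35% of their change in bond order on average. The step as a whole has a synchronicity of 0.81 at the transition state.

The blind forecast that the transition state would be early holds: this is an early transition state. This step's reaction energy is better taken from ωB97M-V/def2-TZVP, which on the same geometries gives -37.5 kcal/mol.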